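What can be read off the drawing before any number is trusted? The cyclopentyl member is drawn as `C[N:3]([Cl:2])[B-:7]1([CH:4]2CCCC2)OCCO1>>C[N:3]([B:7]1OCCO1)[CH:4]1CCCC1.[Cl-:2]`, and the cyclopropyl member as `C[N:3]([Cl:2])[B-:7]1([CH:4]2CC2)OCCO1>>C[N:3]([B:7]1OCCO1)[CH:4]1CC1.[Cl-:2]`. B7 bears a formal negative charge and is bonded to N3, to C4 and to the two oxygens of a ring. N3 holds a methyl group and Cl2. C4 is a ring carbon with one hydrogen. As drawn, C4-N3 forms, C4-B7 breaks and N3-Cl2 breaks, with Cl2 leaving as chloride.

What differs between the two? Only the ring that holds C4: a cyclopentyl ring in one member, a cyclopropyl ring in the other. The change sits on C4 itself, an atom that gains one bond and loses another.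

What would one expect from the structures alone? The forecaster pictured a cyclopentyl carbon as an ordinary secondary alkyl carbon that would bend into a bridging position with ease. It reasoned that a cyclopropyl carbon would hold its bond to boron tighter because that bond would have high s character. It expected such a carbon to share its electron pair with nitrogen less willingly. The forecaster also expected the bridging arrangement to be awkward for the small ring. The forecaster concluded that the cyclopentyl member would have the lower barrier. It guessed a definite gap between the two as well.

Energies are given in electronic energy at ωB97M-V/def2-TZVP//B3LYP-D3(BJ)/ma-def2-SVP (with p functions on hydrogen) in a conductor-like polarizable continuum model of tetrahydrofuran and a barrier is counted from the reactant at its lowest located minimum, unless something else is named; the geometries were optimised in that medium too. On the direction, the blind forecast that the cyclopentyl member would have the lower barrier holds: the barrier in electronic energy above the reactant at its lowest located minimum at ωB97M-V/def2-TZVP//B3LYP-D3(BJ)/ma-def2-SVP (with p functions on hydrogen) in a conductor-like polarizable continuum model of tetrahydrofuran for the cyclopentyl member, 18.6 kcal/mol, is lower than that for the cyclopropyl member, 20.0 kcal/mol. The blind forecast of 4.0 kcal/mol for the gap by which the cyclopentyl member would lie below the other, both barriers taken in electronic energy above the reactant at its lowest located minimum at ωB97M-V/def2-TZVP//B3LYP-D3(BJ)/ma-def2-SVP (with p functions on hydrogen) in a conductor-like polarizable continuum model of tetrahydrofuran, came out 2.6 kcal/mol too large. What, then, is the difference itself? The barrier in electronic energy above the reactant at its lowest located minimum at ωB97M-V/def2-TZVP//B3LYP-D3(BJ)/ma-def2-SVP (with p functions on hydrogen) in a conductor-like polarizable continuum model of tetrahydrofuran of the cyclopentyl member lies 1.4 kcal/mol below that of the cyclopropyl member.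

A barrier is one number; what has to be known next is how each saddle point is built. By bond order is meant the Wiberg bond order in the IAO basis, by charge the IAO charge, at B3LYP-D3(BJ)/ma-def2-SVP (with p functions on hydrogen). Where on the path do the two stand? The transition state is early in both members.

Two of the three drawn bonds end on C4. The bond to ask about next is C4-N3. How close has N3 come to C4 at the saddle point? C4-N3 at the transition state of the cyclopropyl member, 2.24 Å, is shorter than that bond at the transition state of the cyclopentyl member, 2.32 Å. What length does C4-B7 have at that point? C4-B7 at the transition state of the cyclopropyl member, 1.74 Å, is shorter than that bond at the transition state of the cyclopentyl member, 1.78 Å. What charge sits on C4 there in each member? The charge on C4 at the transition state of the cyclopentyl member, -0.15 e, is more positive than that at the transition state of the cyclopropyl member, -0.19 e.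

Do the remaining reacting atoms tell the members apart? The two members are about the same in the N3-Cl2 distance, the charge on B7, the charge on N3 and the charge on Cl2, all at the transition state.

Within each member, how do the bonds stand against one another? At the transition state of the cyclopentyl member, C4-N3 is less advanced than N3-Cl2, and N3-Cl2 is further along than C4-B7 at the transition state of the cyclopentyl member. And in the other member? At the transition state of the cyclopropyl member, C4-N3 is less advanced than N3-Cl2, and at the transition state of the cyclopropyl member, N3-Cl2 is further along than C4-B7.

Where does the step end for each, once chloride has left? The reaction energy in electronic energy between the separate, relaxed molecules of the two sides at ωB97M-V/def2-TZVP//B3LYP-D3(BJ)/ma-def2-SVP (with p functions on hydrogen) in a conductor-like polarizable continuum model of tetrahydrofuran for the cyclopropyl member, -63.9 kcal/mol, is higher than that for the cyclopentyl member, -66.5 kcal/mol.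

One doubt remains: does a second level give the same order of barriers? The barrier in electronic energy above the reactant at its lowest located minimum at B3LYP-D3(BJ)/ma-def2-SVP (with p functions on hydrogen) in a conductor-like polarizable continuum model of tetrahydrofuran for the cyclopentyl member, 8.2 kcal/mol, is lower than that for the cyclopropyl member, 9.6 kcal/mol.

Does the C4-N3 distance at the transition state go along with the barrier here?

In this pair the lower barrier in electronic energy above the reactant at its lowest located minimum at ωB97M-V/def2-TZVP//B3LYP-D3(BJ)/ma-def2-SVP (with p functions on hydrogen) in a conductor-like polarizable continuum model of tetrahydrofuran goes with the longer C4-N3 distance at the transition state.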